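The forecaster thought at once of the groups on the reacting atoms when it saw this step: `COC(=O)[C:4]([C:3](C)=[CH2:7])=[CH2:9].c1coc([CH:5]=[O:8])n1>>COC(=O)[C:4]1=[C:3](C)[CH2:7][C@@H:5](c2ncco2)[O:8][CH2:9]1`. The step drawn here, read from left to right, is a hetero-Diels-Alder reaction of a diene with a heterodienophile. Partner A is `[CH2:7]=[C:3](C)[C:4](=[CH2:9])C(=O)OC`, which bears C3, C4, C7 and C9, and partner B is `[O:8]=[CH:5]c1ncco1`, which bears C5 and O8.

What can be read straight off the drawing? Two bonds must form, C7-C5 and C9-O8, and they close a six-membered ring in the product. C3-C4 rises to a double bond, C7-C3 and C4-C9 drop to single bonds, and C5-O8 drops to a single bond. The methyl group stands on C3 and the ester group on C4. C7 and C9 are the methylene ends of partner A. C5 is the aldehyde carbon, bonded to a five-membered ring that holds oxygen and nitrogen, and O8 is its oxygen.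

What do those groups do to the two new bonds? The forecaster reasoned that the methyl group on C3 would push electron density toward C7 and make it the nucleophilic end. It reasoned that the ester group on C4 would draw density from C9 and leave that end a poor nucleophile toward oxygen. The forecaster judged that the aldehyde carbon C5 would be strongly electrophilic. It inferred that C7-C5 would be well on the way to a bond and that C9-O8 would stay loosely formed.

What would the climb cost? The forecaster argued that the strong carbonyl pi bond and a poor orbital match would make the step reluctant. It reasoned that the ester group would damp the donor power of partner A. It thought that the lost freedom of motion would add an entropic cost to the free energy. It concluded that one bond well made and the other hardly made would place the transition state near the middle of the coordinate.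

What has to be known first? The distances across the two forming bonds at the saddle point. The optimised structure has C7-C5 at 2.20 Å at the transition state, against C7-C5 at 1.54 Å at the product end of the path. The blind forecast of 2.05 Å for C7-C5 at the transition state proved 0.15 Å too short, which counts as a hit. Then the carbon-oxygen closure, which shows C9-O8 at 1.94 Å, against C9-O8 at 1.42 Å at the product end of the path. The blind forecast of 2.45 Å for C9-O8 at the transition state proved 0.51 Å too long.

A distance is still only a distance, so how much bond stands behind these two? Charges are IAO charges and bond orders are Wiberg bond orders in the IAO basis. The bond order of C7-C5 at the transition state, 0.37, and that of C9-O8, 0.40, are about the same. And the bonds of the old framework? The calculation has a bond order of 1.29 for C3-C4 at the transition state, a bond order of 1.46 for C7-C3 and a bond order of 1.39 for C4-C9. The carbonyl bond of partner B stands at a bond order of 1.44 for C5-O8.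

How far along does that place the new bonds? C7-C5 has covered 38% of the way to its product bond order, and C9-O8 has covered 42% of the way to its product bond order. The two forming bonds have made 40% of their change in bond order on average. The blind forecast that the transition state would be central does not hold: the transition state is early. How many stages does the path need? The path runs in one stage.

Which way do the electrons run between the partners? The orbitals come first. The gap from the HOMO of partner B to the LUMO of partner A at B3LYP-D3(BJ)/def2-SVP, 6.1 eV, is larger than the gap from the HOMO of partner A to the LUMO of partner B at B3LYP-D3(BJ)/def2-SVP, 4.4 eV. The charges at the saddle point answer the same question directly: partner A has given up 0.19 e of charge at the transition state, and partner B has taken up 0.19 e of charge at the transition state. Where does it show on the carbonyl atoms? C5 goes from 0.24 e on C5 at the reactant end of the path to 0.14 e on C5 at the transition state. O8 goes from -0.37 e on O8 at the reactant end of the path to -0.41 e on O8 at the transition state.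

That leaves the energy, and the terms of the account have to be fixed before any figure counts. What follows is free energy (harmonic, 1 atm) at B3LYP-D3(BJ)/def2-SVP in the gas phase, with each barrier counted from the separated molecules, wherever nothing else is named. What does it cost to bend the partners into this shape? The electronic distortion energy of partner B at B3LYP-D3(BJ)/def2-SVP in the gas phase, 9.4 kcal/mol, is smaller than that of partner A, 22.6 kcal/mol. Against that stands an electronic interaction energy of -18.6 kcal/mol between the two distorted partners at the transition state at B3LYP-D3(BJ)/def2-SVP in the gas phase. Counted in electronic energy, the climb comes to a 13.5 kcal/mol barrier at B3LYP-D3(BJ)/def2-SVP in the gas phase, in electronic energy, above the separated molecules. Does a continuum medium disturb this figure? The barrier, counted from the separated molecules, rises by 1.2 kcal/mol on the way from the gas phase into a conductor-like polarizable continuum model of acetonitrile, at B3LYP-D3(BJ)/def2-SVP, in electronic energy. For the other extreme of the media tried, the barrier, counted from the separated molecules, moves by 0.7 kcal/mol on the way from the gas phase into the SMD (solvation model based on density) continuum model of toluene, at B3LYP-D3(BJ)/def2-SVP, in electronic energy: the two values count as about the same.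

And the two ends of the step? Between them lies a reaction energy of -14.3 kcal/mol at B3LYP-D3(BJ)/def2-SVP in the gas phase, in free energy (harmonic, 1 atm), between the separate, relaxed molecules of the two sides.

The free-energy climb remains, and a sceptic asks how much it depends on the method. One answer is a 35.7 kcal/mol barrier at B3LYP/6-31G(d)//B3LYP-D3(BJ)/def2-SVP in the gas phase, in free energy (harmonic, 1 atm), above the separated molecules. A second is a 32.2 kcal/mol barrier at ωB97X-D/def2-SVP//B3LYP-D3(BJ)/def2-SVP in the gas phase, in free energy (harmonic, 1 atm), above the separated molecules. A third is a 27.8 kcal/mol barrier at B3LYP-D3(BJ)/6-31G(d)//B3LYP-D3(BJ)/def2-SVP in the gas phase, in free energy (harmonic, 1 atm), above the separated molecules. Last comes the reference figure, a 28.1 kcal/mol barrier at B3LYP-D3(BJ)/def2-SVP in the gas phase, in free energy (harmonic, 1 atm), above the separated molecules. The blind forecast of 33.0 kcal/mol for the barrier in free energy (harmonic, 1 atm) above the separated molecules at B3LYP-D3(BJ)/def2-SVP in the gas phase proved 4.9 kcal/mol too high. The path computed for this step runs through the exo saddle point, though the endo one is lower in energy.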